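Let us put both partners on the board and read them as drawn. The first is `[CH:2]#[N+:3][O-:9]`: three heavy atoms in a row, with C2 carrying a hydrogen at one end, N3 in the middle with a formal positive charge, and O9 at the other end with a formal negative charge. The second is `CS[CH:4]=[CH2:6]`: an alkene whose C4 bears the methylthio group and one hydrogen, while C6 is a plain methylene end with nothing else on it. The product is `CS[C@H:4]1[O:9][N:3]=[CH:2][CH2:6]1`, a five-membered ring in which the sulfur substituent sits on the carbon next to the ring oxygen.

Now the bookkeeping. C2-C6 forms, joining the carbon terminus of the three-atom partner to the methylene end. O9-C4 forms, joining the oxygen terminus to the sulfur-bearing carbon. C2-N3 is drawn triple on the left and double on the right. C6-C4 drops to a single bond. At the saddle point the reacting atoms form a ring of five atoms.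

What do we want to know? How high is the barrier? Where on the path does the transition state lie? And do the two new bonds, one to an unsubstituted carbon and one to a carbon carrying sulfur, close in step or one after the other?

We need two conventions on the board. For the energies, the level is B3LYP-D3(BJ)/def2-SVP in the gas phase and the energies are given in electronic energy, unless something else is named; a barrier is counted from the complex of the two partners. For the bonding, by bond order is meant the Wiberg bond order in the IAO basis.

We walk from the reactant end. The top of the profile is the thing to locate, and the transition state comes at 24% of the stretch of the path in which the bonds change. The climb to it comes out as a barrier in electronic energy above the complex of the two partners at B3LYP-D3(BJ)/def2-SVP in the gas phase that comes to 12.6 kcal/mol. Beside that we write the single-point value on the same geometry, a barrier in electronic energy above the complex of the two partners at ωB97M-V/def2-TZVP//B3LYP-D3(BJ)/def2-SVP in the gas phase that comes to 16.4 kcal/mol.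

Past the top, we look at the two contacts side by side, carbon to carbon and oxygen to carbon, near the middle of the stretch. In the calculation, at 51% of the stretch of the path in which the bonds change the electronic energy at B3LYP-D3(BJ)/def2-SVP in the gas phase is 0.5 kcal/mol below the complex of the two partners, with C2-C6 at 1.69 Å (bond order 0.81), O9-C4 at 2.39 Å (0.39).

That leads straight to our question on sequence. As for that, along the path O9-C4 lags behind C2-C6.

What remains is the product end of the stretch, where the thing to watch is the oxygen contact at the sulfur-bearing carbon, and how the energy stands relative to our zero. There, at 97% of the stretch of the path in which the bonds change the electronic energy at B3LYP-D3(BJ)/def2-SVP in the gas phase is 31.5 kcal/mol below the complex of the two partners, with C2-C6 at 1.52 Å (bond order 0.99), O9-C4 at 1.62 Å (0.82).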